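`[CH2:9]=[S+:4][O-:7].C[C:3]#[C:6]c1ccc(C#N)cc1`

Two bonds to make, C9-C3 and O7-C6, and two multiple bonds to give up a bond each, C9-S4 and C3-C6, all read off `[CH2:9]=[S+:4][O-:7].C[C:3]#[C:6]c1ccc(C#N)cc1>>C[C:3]1=[C:6](c2ccc(C#N)cc2)[O:7][S:4][CH2:9]1`. The step drawn here, read from left to right, is a 1,3-dipolar cycloaddition of a sulfine (a thiocarbonyl oxide) to an alkyne.

Start with the left partner, a chain of three heavy atoms. C9 is a bare methylene end, carrying two hydrogens and nothing else, and it is double-bonded to S4. S4 carries the formal plus charge and a single bond on to O7, and O7 carries the formal minus charge. The ends of the chain are C9 and O7, so those are the two atoms that take up new bonds.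

The right partner is an internal alkyne, with no hydrogen on either triple-bonded carbon. C3 bears a methyl group. C6 bears a benzene ring, and that ring has a cyano group para to the point of attachment. The carbon-nitrogen triple bond of the cyano group is drawn the same on both sides.

The pairing as drawn puts the methylene end on the methyl-bearing carbon: C9 joins C3, and O7 joins C6, the carbon with the benzene ring. C9-S4 drops to a single bond. C3-C6 goes from triple to double. S4-O7 is drawn single on both sides. At the saddle point the reacting atoms form a ring of five atoms.

New in the product is a five-membered ring with no formal charges: C3 now bears its methyl group and C9, C6 its benzene ring and O7, and S4 is bonded to O7 and C9.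

Both barriers are electronic energies in the gas phase, counted from the complex of the two partners, on geometries from B3LYP-D3(BJ)/def2-SVP. From B3LYP/def2-SVP to B3LYP-D3(BJ)/def2-SVP this step's barrier goes from 22.0 kcal/mol to 19.7 kcal/mol: by -2.3 kcal/mol. Among the 40 steps of its class computed alike the median move is -2.6 kcal/mol; between -4.3 kcal/mol and -1.8 kcal/mol lie eight of ten: this step lies inside that span. In eight of ten or more of these steps the class's median, added to the barrier at B3LYP/def2-SVP, gave the barrier at B3LYP-D3(BJ)/def2-SVP to within 1.7 kcal/mol: on a next step of the class computed alike allow for that much. For this step the sum is 19.4 kcal/mol and the barrier at B3LYP-D3(BJ)/def2-SVP 19.7 kcal/mol: 0.3 kcal/mol apart, within the allowance.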